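What sits at the reacting atoms can be read from the reaction as drawn: `C[B:4](C)[CH2:7]/[CH:1]=[CH:2]\c1ccc(Cl)cc1>>C[B:4](C)[C@@H:2](c1ccc(Cl)cc1)[CH:1]=[CH2:7]`.

The step drawn here, read from left to right, is a 1,3-borotropic shift of an allylboron compound.

What does boron carry in the reactant? B4 bears two methyl groups, and they stay on it on both sides of the arrow. Its third bond runs to C7, a methylene carbon with two hydrogens. B4 carries no formal charge, in the reactant and in the product alike.

What stands next to that methylene carbon? C7 is joined to C1, and C1 carries a carbon-carbon double bond to C2. C1 holds one hydrogen and no other substituent. C2 holds one hydrogen and a para-chlorophenyl ring. As drawn, the double bond is cis: C7 and the aryl ring stand on the same side of it. The three carbons C7, C1 and C2 form a chain with boron at the C7 end.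

Which bonds change? B4-C2 forms. B4-C7 breaks. C7-C1 rises to a double bond, and C1-C2 drops to a single bond. Each carbon of the chain keeps its hydrogens: two on C7, one on C1, one on C2. The aryl ring and the methyl groups take part in none of these changes.

What is new in the product? C2 now bears boron, hydrogen, the aryl ring and C1, four different groups, and it is drawn as a stereocentre with one configuration. C7 is now the methylene end of a vinyl group, and the boron atom stands on the carbon that carries that vinyl group.

Electronic energies in the gas phase, barriers from the reactant at its lowest located minimum; both levels on geometries from B3LYP-D3(BJ)/def2-SVP. At M06-2X/def2-TZVP this step's barrier is 12.4 kcal/mol, at ωB97M-V/def2-TZVP 14.0 kcal/mol: a move by +1.6 kcal/mol. Its class, 87 steps computed alike, has a median of +1.6 kcal/mol for that change, with eight of ten from +1.2 kcal/mol to +1.8 kcal/mol: this step lies inside that span. A next step of this class computed alike: its barrier at M06-2X/def2-TZVP plus the class's median, give or take 0.4 kcal/mol, is what to expect at ωB97M-V/def2-TZVP: it held in eight of ten or more of these steps. For this step too the sum came within the allowance: 14.0 kcal/mol, 0.0 kcal/mol from its barrier at ωB97M-V/def2-TZVP; taken as it is, the barrier at M06-2X/def2-TZVP misses that at ωB97M-V/def2-TZVP by 1.6 kcal/mol; this step is one of the 87 steps counted.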